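`C/[N:4]=[C:7](C)/[CH:5]=[C:1](/C)[O:2][C:9](=O)c1ccoc1>>C[N:4](/[C:7](C)=[CH:5]\[C:1](C)=[O:2])[C:9](=O)c1ccoc1`

`CC[C:9](=O)[O:2]/[C:1](C)=[CH:5]\[C:7](C)=[N:4]\C>>CC[C:9](=O)[N:4](C)/[C:7](C)=[CH:5]\[C:1](C)=[O:2]`

Read from left to right, both reactions drawn here are of one class: each is a 1,5-shift of an acyl group from oxygen to nitrogen.

The two reactants differ in one group, the one on C9: a furan ring in the 3-furyl member, an ethyl group in the ethyl member. In both, C9 is the carbonyl carbon of an ester whose single-bonded oxygen, O2, sits on C1. C1 carries a methyl group and is double-bonded to C5, a carbon bearing one hydrogen. C5 is joined to C7, which carries a second methyl group and is double-bonded to N4, a nitrogen with a methyl group of its own. Each molecule is an enol ester and an imine in one chain, running O2, C1, C5, C7, N4. In both reactions the N4-C9 bond forms and the O2-C9 bond breaks. C1-O2 rises to a double bond and C7-C5 rises to a double bond, while N4-C7 drops to a single bond and C5-C1 drops to a single bond. The varied group is attached directly to C9, the atom that gains the bond to N4 and loses the bond to O2. The furan ring of the 3-furyl member has five atoms, one of them oxygen. Its link to C9 runs through a ring carbon that is not bonded to the ring oxygen. In the ethyl member, C9 bears the methylene end of the ethyl group. Each product is an amide, with C9 and its varied group on N4, and a methyl ketone, with O2 as the carbonyl oxygen on C1; the carbon-carbon double bond between C7 and C5 joins the two parts.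

The kind of energy and the medium stay the same throughout: electronic energy, in the gas phase; for either member a barrier is the height above the reactant at its lowest located minimum; the geometries come from B3LYP-D3(BJ)/def2-SVP for both levels; a gap is called only where it is larger than 1.0 kcal/mol. The 3-furyl member's barrier stands at 6.8 kcal/mol and the ethyl member's at 5.3 kcal/mol at B3LYP-D3(BJ)/def2-SVP: the two lie 1.5 kcal/mol apart, and the ethyl member has the lower barrier. At ωB97M-V/def2-TZVP the calculation gives 8.1 kcal/mol for the 3-furyl member and 7.3 kcal/mol for the ethyl member: the two lie 0.8 kcal/mol apart, too close to call. From B3LYP-D3(BJ)/def2-SVP to ωB97M-V/def2-TZVP the 3-furyl member's barrier moves by +1.3 kcal/mol and the ethyl member's by +2.0 kcal/mol; taken as the ethyl member's barrier less the 3-furyl member's, the gap is -1.5 kcal/mol at B3LYP-D3(BJ)/def2-SVP and -0.8 kcal/mol at ωB97M-V/def2-TZVP, a move of 0.7 kcal/mol. For the 171 pairs counted in this class, which 150 reactions make up, 2.8 kcal/mol is the median size of a barrier's move and 0.5 kcal/mol that of a gap's; eight of ten gaps move by 1.2 kcal/mol or less; 103 of the pairs have a gap that is called at B3LYP-D3(BJ)/def2-SVP: at ωB97M-V/def2-TZVP the order is kept in 93 of these, turned round in none and too close to call in 10; the count takes in this pair too. If a further pair of this class is in question, the gap at ωB97M-V/def2-TZVP is usually found within 1.2 kcal/mol of the gap at B3LYP-D3(BJ)/def2-SVP; the barriers themselves move at least twice as far: 2.8 kcal/mol in the median against 0.5 kcal/mol; these numbers leave aside how near either level comes to the truth. With 0.7 kcal/mol, the move of this pair's gap lies within the allowance of 1.2 kcal/mol; the pair's order, called at B3LYP-D3(BJ)/def2-SVP, comes too close to call at ωB97M-V/def2-TZVP.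

How often such an estimate holds was counted on some computed cases of the class; for further cases it may hold less often.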